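`C[S@:5](=[O:8])[C:4](C)(C)[CH2:7]c1c(F)c(F)c(F)c(F)c1F`

Notes to self, starting from the drawing. S5 carries a methyl group, O8 and C4. C4 carries two methyl groups of its own and is bonded to C7. C7 is the next carbon along: it holds H7, one further hydrogen and a benzene ring with five fluorine atoms on it. So the hydrogen H7 and the sulfur S5 sit on neighbouring carbons, and O8 is attached to that same sulfur.

The reaction as drawn: `C[S@:5](=[O:8])[C:4](C)(C)[CH2:7]c1c(F)c(F)c(F)c(F)c1F>>C[S:5][OH:8].C[C:4](C)=[CH:7]c1c(F)c(F)c(F)c(F)c1F`

The step drawn here, read from left to right, is a sulfoxide syn elimination.

Reading across the arrow, H7-C7 breaks, H7-O8 forms and C4-S5 breaks. C7-C4 rises to a double bond, and S5-O8 drops to a single bond. The small fragment `C[S:5][OH:8]` keeps S5, O8 and H7, while `C[C:4](C)=[CH:7]c1c(F)c(F)c(F)c(F)c1F` keeps C4, C7 and the fluorinated ring.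

The saddle point and the minima on both sides were optimised at B3LYP-D3(BJ)/def2-SVP. Every other level below is a single point on those geometries. Open questions for this one saddle point: how high is the barrier at each level, what does the reaction energy come to, and how far apart do the levels put the barrier?

Convention for these notes: unless something else is named, barriers are counted from the reactant at its lowest located minimum and given in electronic energy, in the gas phase, at B3LYP-D3(BJ)/def2-SVP.

Start with the geometry's own level. The calculation gives this step a 21.8 kcal/mol barrier in electronic energy above the reactant at its lowest located minimum at B3LYP-D3(BJ)/def2-SVP in the gas phase. Between the two sides it has a reaction energy of 10.7 kcal/mol in electronic energy between the separate, relaxed molecules of the two sides at B3LYP-D3(BJ)/def2-SVP in the gas phase.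

With the next single point, the step carries a 24.0 kcal/mol barrier in electronic energy above the reactant at its lowest located minimum at PBE0-D3(BJ)/def2-SVP//B3LYP-D3(BJ)/def2-SVP in the gas phase. For the two sides, the same single points yield a reaction energy of 14.8 kcal/mol in electronic energy between the separate, relaxed molecules of the two sides at PBE0-D3(BJ)/def2-SVP//B3LYP-D3(BJ)/def2-SVP in the gas phase. Now the shift for this step: from B3LYP-D3(BJ)/def2-SVP to PBE0-D3(BJ)/def2-SVP//B3LYP-D3(BJ)/def2-SVP the barrier, counted from the reactant at its lowest located minimum, rises by 2.2 kcal/mol; both barriers are in electronic energy in the gas phase.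

The last single point assigns the step a 29.6 kcal/mol barrier in electronic energy above the reactant at its lowest located minimum at M06-2X/6-31G(d)//B3LYP-D3(BJ)/def2-SVP in the gas phase. The two sides come out with a reaction energy of 12.5 kcal/mol in electronic energy between the separate, relaxed molecules of the two sides at M06-2X/6-31G(d)//B3LYP-D3(BJ)/def2-SVP in the gas phase. And the shift for this step: from B3LYP-D3(BJ)/def2-SVP to M06-2X/6-31G(d)//B3LYP-D3(BJ)/def2-SVP the barrier, counted from the reactant at its lowest located minimum, rises by 7.8 kcal/mol; both barriers are in electronic energy in the gas phase.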